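`[cH:4]1[cH:5][cH:9][n:3][n:6][cH:11]1.COB(OC)/[CH:8]=[CH:10]/C>>COB(OC)[C@H:8]1[C@H:11]2[CH:4]=[CH:5][C@H:9]([N:3]=[N:6]2)[C@@H:10]1C`

`[cH:4]1[cH:5][cH:9][n:3][n:6][cH:11]1.C/[CH:10]=[CH:8]/C>>C[C@H:10]1[C@@H:9]2[CH:5]=[CH:4][C@@H:11]([N:6]=[N:3]2)[C@@H:8]1C`

Each of the two reactions drawn here, read from left to right, is a Diels-Alder reaction of an azine with an alkene or allene.

Single change between the two: C8 carries a dimethoxyboryl group in the dimethoxyboryl member and a methyl group in the methyl member. Everything else in the drawings is the same. One partner in both is pyridazine, a six-membered ring with two adjacent nitrogens, N3 and N6; going round from N3, the ring runs through C9, C5, C4, C11 and N6. The other partner is an alkene drawn trans, with C8 and C10 as its double-bonded carbons and a methyl group on C10. In the dimethoxyboryl member, the boron on C8 has two methoxy groups.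

Two bonds form, C9-C10 and C11-C8, and no bond breaks in the drawing. C10-C8 drops to a single bond. N3-N6 and C4-C5 each rise to a double bond. C9-N3, N6-C11, C5-C9 and C4-C11 drop to single bonds. The changed group sits directly on a reacting atom: C8, the alkene end of the new C11-C8 bond.

Each product holds every atom of both partners. It is a bridged bicycle with bridgeheads C9 and C11, linked by three two-atom bridges: the azo unit N3-N6, the alkene unit C4-C5, and the saturated unit C10-C8, which bears the methyl group on C10 and the varied group on C8.

The two barriers have the same kind of zero: the separated molecules; one set of geometries, from B3LYP-D3(BJ)/def2-SVP, serves both levels; every barrier below is an electronic energy in the gas phase; which barrier is the lower is said only for gaps over 1.0 kcal/mol.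

At B3LYP/def2-SVP the barrier is 32.7 kcal/mol for the dimethoxyboryl member and 34.7 kcal/mol for the methyl member; the gap is 2.0 kcal/mol, and the lower barrier is the dimethoxyboryl member's.

At B3LYP-D3(BJ)/def2-SVP one finds a barrier of 20.7 kcal/mol for the dimethoxyboryl member and of 24.2 kcal/mol for the methyl member; the gap is 3.5 kcal/mol, and the lower barrier is the dimethoxyboryl member's.

The dimethoxyboryl member's barrier moves by -12.0 kcal/mol from B3LYP/def2-SVP to B3LYP-D3(BJ)/def2-SVP, the methyl member's by -10.5 kcal/mol; with its sign, as the methyl member's barrier less the dimethoxyboryl member's, the gap reads +2.0 kcal/mol and then +3.5 kcal/mol: a move of 1.5 kcal/mol.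

Taking the counted pairs of the class together, 319 pairs of 277 reactions, a barrier's move has a median size of 10.9 kcal/mol, a gap's move one of 0.9 kcal/mol, and eight of ten gaps move by no more than 2.1 kcal/mol; taken over the 210 pairs whose gap is called at B3LYP/def2-SVP: the same order at B3LYP-D3(BJ)/def2-SVP in 143, the other order in 3, too close to call in 64; this pair is among those counted.

As for a further pair of this class, the gap at B3LYP/def2-SVP carries over to B3LYP-D3(BJ)/def2-SVP as it is, within 2.1 kcal/mol in eight cases of ten; a barrier by itself moves by 10.9 kcal/mol in the median, at least twice as far as a gap (0.9 kcal/mol); what is counted is what the change of level does to a pair's gap, not the error of either level.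

For this pair the gap's move is 1.5 kcal/mol: within the 2.1 kcal/mol that covers eight cases of ten; the order of the two holds, with the dimethoxyboryl member the lower at B3LYP/def2-SVP as at B3LYP-D3(BJ)/def2-SVP.

How often such an estimate holds was counted on some computed cases of the class; for further cases it may hold less often.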